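In `CC(=O)N(C)c1cc[c:3]([N+:6]#[C-:2])cc1>>CC(=O)N(C)c1cc[c:3]([C:2]#[N:6])cc1`, which bonds have to be made and broken, and what stands at the reacting atoms on each side?

Start with the bonds: C3-C2 forms and C3-N6 breaks. As drawn, from left to right, this step is a rearrangement of an isocyanide to a nitrile.

On the left stands a six-membered all-carbon benzene ring with two substituents para to each other. Ring carbon C3 has two ring carbons as neighbours, and its third partner is N6. N6 is joined by a triple bond to C2, and C2 ends the group, with N6 as its single neighbour. The drawing puts a formal positive charge on N6 and a formal negative charge on C2. The substituent para to C3 is an amide nitrogen, bonded to the ring, to a methyl group and to an acetyl group.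

On the right stands a nitrile, drawn with formal charges on neither C2 nor N6. Ring carbon C3 now carries C2, the carbon of a cyano group. C2 has two neighbours, C3 and N6, and is joined to N6 by a triple bond. N6 ends the group, with C2 as its single neighbour.

One set of geometries, optimised at B3LYP-D3(BJ)/def2-SVP, serves both levels; the comparison is of electronic energies in the gas phase; by reaction energy is meant the difference between the reactant and the product, each at its lowest located minimum. From B3LYP-D3(BJ)/def2-SVP to B3LYP-D3(BJ)/def2-TZVP this step's reaction energy goes from -19.5 kcal/mol to -21.2 kcal/mol: the reaction energy shifts by -1.7 kcal/mol. Within the class, over 192 counted steps, the median shift is -1.6 kcal/mol, with eight of ten between -1.7 kcal/mol and -1.3 kcal/mol; this step, one of those counted, lies at the lower end of that span. For a further step of this class, the reaction energy at B3LYP-D3(BJ)/def2-TZVP is estimated as the one at B3LYP-D3(BJ)/def2-SVP less 1.6 kcal/mol, usually to within 0.3 kcal/mol, that span's farthest reach from its median; it is the shift's spread that the margin measures: how near either level comes to the true value is another matter. For this step the rule yields -19.5 kcal/mol less 1.6 kcal/mol, that is -21.1 kcal/mol; the value computed at B3LYP-D3(BJ)/def2-TZVP is -21.2 kcal/mol; the two values lie 0.1 kcal/mol apart, inside the margin.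

How often such an estimate holds was counted on some computed cases of the class; for further cases it may hold less often.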